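I start with what is drawn. The phenyl member is `c1ccc(-[c:4]2o[cH:1][cH:2][cH:5]2)cc1.FC(F)C[CH:7]=[O:3]>>FC(F)C[C@@H:7]1[C@H:1]2O[C@:4](c3ccccc3)([CH:5]=[CH:2]2)[O:3]1`. The methoxy member has the ring partner `CO[c:4]1[cH:5][cH:2][cH:1]o1` and the same aldehyde, `[O:3]=[CH:7]CC(F)F`. One group differs: the group on C4. C4 is a ring carbon beside the ring oxygen, and it gains a bond: C4-O3 forms. So the varied group stands right on a reacting atom. C1 carries a hydrogen and takes the aldehyde carbon: C1-C7 forms. Two bonds form. C2-C5 rises to a double bond. C1-C2, C4-C5 and C7-O3 drop to single bonds.

I write down what is open. What does the swap do to the barrier? What happens to each new bond at the transition state? How evenly do the two change? Where does the step end?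

The barrier comes next. The level is ωB97M-V/def2-TZVP//B3LYP-D3(BJ)/def2-SVP in the gas phase, the energies are given in electronic energy and a barrier is counted from the separated molecules, unless something else is named. Each member's transition state is the endo one; the exo paths are not compared here. Going from the methoxy member to the phenyl member raises the barrier in electronic energy above the separated molecules at ωB97M-V/def2-TZVP//B3LYP-D3(BJ)/def2-SVP in the gas phase by 10.0 kcal/mol, from 12.7 kcal/mol to 22.7 kcal/mol.

Now I look at each transition state. The group stands on C4. The bond to ask about now is C4-O3. What is its length in each member? C4-O3 at the transition state of the methoxy member, 2.19 Å, is longer than that bond at the transition state of the phenyl member, 2.06 Å. Then I take C1-C7, at the carbon with the hydrogen. C1-C7 at the transition state of the methoxy member, 1.83 Å, is longer than that bond at the transition state of the phenyl member, 1.76 Å.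

I leave the lengths here. Bond orders are Wiberg bond orders in the IAO basis, at B3LYP-D3(BJ)/def2-SVP. How far have the new bonds come in each member? The mean share of their change in bond order that the two forming bonds have made at the transition state of the methoxy member, 46%, is smaller than that at the transition state of the phenyl member, 55%. Which of the two is further along? C1-C7 is further along than C4-O3 at the transition state of the methoxy member, and C1-C7 is further along than C4-O3 at the transition state of the phenyl member. How evenly do they change? The synchronicity at the transition state of the phenyl member, 0.67, is larger than that at the transition state of the methoxy member, 0.57. I place the saddle point on the path now. The transition state is central in both members. Then I go to the end of the step. The reaction energy in electronic energy between the separate, relaxed molecules of the two sides at ωB97M-V/def2-TZVP//B3LYP-D3(BJ)/def2-SVP in the gas phase for the methoxy member, -8.2 kcal/mol, is lower than that for the phenyl member, 1.1 kcal/mol.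

And the C4-O3 distance at the transition state, does it go along with the barrier in this pair? In this pair the lower barrier in electronic energy above the separated molecules at ωB97M-V/def2-TZVP//B3LYP-D3(BJ)/def2-SVP in the gas phase goes with the longer C4-O3 distance at the transition state.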